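Which groups sit on the reacting atoms can be read off the drawing: `O=c1o[cH:2][cH:9][cH:4][c:8]1C(F)(F)F.c1coc([C:7]#[CH:1])n1>>O=C1O[C@@H:2]2[CH:9]=[CH:4][C@@:8]1(C(F)(F)F)[CH:1]=[C:7]2c1ncco1`.

As drawn, from left to right, this step is a Diels-Alder reaction of a 2-pyrone with an alkyne.

What is each molecule on the left? The pyrone `O=c1o[cH:2][cH:9][cH:4][c:8]1C(F)(F)F` is a six-membered ring that holds one ring oxygen and a carbonyl carbon. Its reacting atoms are C2 and C8. C2 carries one hydrogen and is bonded to the ring oxygen; C8 carries the trifluoromethyl group and stands next to the carbonyl carbon. The alkyne `[CH:1]#[C:7]c1ncco1` has its triple bond between C1 and C7. C1 is the terminal carbon and carries one hydrogen. C7 carries an oxazole ring, attached through the ring carbon that lies between oxygen and nitrogen.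

Which bonds are new on the right? C8-C1 forms and C2-C7 forms, one at each end of the alkyne.

Which of the drawn bonds change their order? C8-C4 and C9-C2, each double on the left, drop to a single bond. C4-C9 rises to a double bond. C1-C7, triple on the left, is double on the right.

What is the molecule on the right? The product `O=C1O[C@@H:2]2[CH:9]=[CH:4][C@@:8]1(C(F)(F)F)[CH:1]=[C:7]2c1ncco1` is one bicyclic lactone with C2 and C8 as its bridgeheads. Three bridges of two atoms each join them, and C1 and C7 form one of these bridges. C2 and C8 are stereocentres here, each with four single bonds.

A reaction energy here is the product side's energy less the reactant side's, taken between the separate, relaxed molecules of the two sides; the geometries, the harmonic frequencies and the energies all come from one level, B3LYP-D3(BJ)/def2-SVP in the gas phase; the class is one in which two molecules become one; each species counts as an ideal gas at 1 atm, 298.15 K.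

In electronic energy the reaction energy is -43.9 kcal/mol, in free energy -25.8 kcal/mol: this step's correction comes to +18.1 kcal/mol.

The entropy term alone comes to +15.3 kcal/mol: the product is one molecule where two moved and turned freely, and that motion is now vibration; beside the entropy term stands +2.8 kcal/mol of zero-point energy and thermal enthalpy.

Across all classes, over 22,021 computed steps in which two molecules become one (none larger than 28 non-hydrogen atoms), the corrections have their median at +18.1 kcal/mol; +16.1 kcal/mol to +19.7 kcal/mol holds four in five; without a class to go by, the estimate is the electronic reaction energy plus 18.1 kcal/mol, give or take 2.0 kcal/mol. That margin comes from the classes counted, most of them cycloadditions, and does not hold for every class: many steps that join two molecules add only about 15 kcal/mol.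

Narrowed to this class (389 counted steps) the median correction is +18.1 kcal/mol and four in five fall between +16.6 kcal/mol and +18.9 kcal/mol; this step lies inside that range.

On a further step of the class the estimate of the reaction energy in free energy is its electronic reaction energy plus 18.1 kcal/mol, give or take 1.5 kcal/mol, that range's farthest reach from its median; such a margin covers the correction alone and says nothing of how accurate either reaction energy is.

For this step the coarser estimate, -25.8 kcal/mol, meets the computed value to the tenth.

With the class's median, -43.9 kcal/mol plus 18.1 kcal/mol, the estimate for this step, -25.8 kcal/mol, meets the computed value to the tenth; the two estimates are equally close.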